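`CC[N:4]=[N+:7]=[N-:3].c1coc([C:8]#[CH:9])n1>>CC[n:4]1[n:7][n:3][c:8](-c2ncco2)[cH:9]1`

`CC[N:4]=[N+:7]=[N-:3].Fc1cccc([C:8]#[CH:9])c1>>CC[n:4]1[n:7][n:3][c:8](-c2cccc(F)c2)[cH:9]1`

One class holds both reactions shown: taken from left to right as drawn, either one is a 1,3-dipolar cycloaddition of an azide to an alkyne.

The single change between the two reactions is the group on C8: the oxazol-2-yl member has an oxazol-2-yl ring there, the 3-fluorophenyl member a 3-fluorophenyl ring. On the left-hand side of each reaction stand two separate molecules: ethyl azide, whose ethyl group is bonded to N4 of the chain N4, N7, N3, and a terminal alkyne, with C8 triply bonded to C9 and a hydrogen on C9. On the right-hand side stands one molecule, a triazole with a five-membered ring of N4, N7, N3, C8 and C9. For both members, the right-hand side has two bonds that the left-hand side lacks: N4-C9 and N3-C8. No bond between these atoms is gone. C9-C8 is a triple bond on the left-hand side and a ring bond on the right-hand side; N4-N7 and N7-N3 are the double bonds of the azide chain on the left-hand side and ring bonds on the right-hand side. The changed group sits directly on C8 on both sides: on the alkyne carbon at the left, on the ring carbon that carries the new bond N3-C8 at the right. In the oxazol-2-yl member, the bond to C8 starts from the ring carbon between oxygen and nitrogen; in the 3-fluorophenyl member, the fluorine stands further off, meta to that bond.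

A difference of 1.0 kcal/mol or less is too close to call; above that, the lower reaction energy is the more negative or less positive one; for both members the reaction energy is taken between the separate, relaxed molecules of the two sides, right-hand side less left-hand side; neither the kind of energy nor the level changes: each number is an electronic reaction energy at B3LYP-D3(BJ)/def2-SVP; the same structures, those optimised in the gas phase, are used in both media. The oxazol-2-yl member has a reaction energy of -78.4 kcal/mol in the gas phase, the 3-fluorophenyl member one of -76.5 kcal/mol; the two differ by 1.9 kcal/mol, with the oxazol-2-yl member the lower. The oxazol-2-yl member's reaction energy in a conductor-like polarizable continuum model of toluene amounts to -79.3 kcal/mol, the 3-fluorophenyl member's to -77.4 kcal/mol; the difference comes to 1.9 kcal/mol, and the lower value belongs to the oxazol-2-yl member. The 3-fluorophenyl member's reaction energy less the oxazol-2-yl member's equals the energy of an exchange on paper, in which the 3-fluorophenyl member's reaction runs forwards and the oxazol-2-yl member's backwards. On going from the gas phase to the conductor-like model of toluene the reaction energy of the oxazol-2-yl member shifts by -0.9 kcal/mol, the one of the 3-fluorophenyl member by -0.9 kcal/mol: the difference stays at +1.9 kcal/mol, the same to the tenth. The count for this class covers 697 pairs built from 504 reactions: one reaction energy shifts by 0.6 kcal/mol and a pair's difference by 0.2 kcal/mol (median sizes); in eight pairs out of ten the difference changes by 0.6 kcal/mol at most; for the 438 pairs that can be ranked in the gas phase, the ranking in the conductor-like model of toluene is the same in 394, reversed in none and too close to call in 44; the pairs counted for the class include this pair. For a pair of the class that was not counted, the difference in the gas phase serves as the estimate in the conductor-like model of toluene, to within 0.6 kcal/mol eight times out of ten; in 394 of the 438 ranked pairs the lower member stays the same; for a single reaction energy the median shift is 0.6 kcal/mol: at least twice a difference's 0.2 kcal/mol; the accuracy of the continuum model is not what these counts test. In this pair the difference is the same to the tenth at both settings, within the rule's 0.6 kcal/mol; the oxazol-2-yl member stays the lower member, in the gas phase and in the conductor-like model of toluene.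

How often such an estimate holds was counted on some computed cases of the class; for further cases it may hold less often.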